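Make and break, for `C[N+:1](C)([CH2-:6])[CH2:5][CH2:9]C1CCC1>>C[N:1](C)[CH3:6].C1CC([CH:9]=[CH2:5])C1`: H9-C6 is made, H9-C9 and C5-N1 are broken. As drawn, from left to right, this step is an alpha',beta elimination of a free ammonium ylide over five centres, the ylide carbon taking the beta hydrogen, giving an alkene and a tertiary amine. The reactant `[CH2-:6][N+:1](C)(C)[CH2:5][CH2:9]C1CCC1` is neutral overall: N1 carries the formal plus charge, and C6, a methylene directly on N1, carries the formal minus charge. N1 also holds two methyl groups and C5. C5 is a methylene joined to C9. The reactant ends in a cyclobutyl group, a ring of four carbons. C9 carries that ring, H9, one other hydrogen and C5. Between C6 and C9 the chain runs through N1 and C5. H9 passes from C9 to C6, and C6 becomes a methyl group with its formal minus charge gone. With C5-N1 broken, N1 is the neutral nitrogen of trimethylamine `CN(C)C`, bearing three methyl groups. C9-C5 rises to a double bond in vinylcyclobutane `[CH2:5]=[CH:9]C1CCC1`, where C5 is a terminal methylene and C9 is the alkene carbon bearing the ring and one hydrogen. Every structure stays as optimised in the gas phase; a solvent model changes the energy alone; every barrier is taken from the reactant at its lowest located minimum; the level is B3LYP-D3(BJ)/def2-SVP throughout, and the kind of energy is electronic. From the gas phase to a conductor-like polarizable continuum model of acetonitrile this step's barrier goes from 6.8 kcal/mol to 12.8 kcal/mol: the change of medium shifts the barrier by +6.0 kcal/mol. Looking at all 35 counted steps of this class, this change of medium moves the barrier by +6.3 kcal/mol in the median; +4.5 kcal/mol to +7.9 kcal/mol covers eight of ten steps; this step belongs to those counted and lies within that span. With a further step of the class in view, add 6.3 kcal/mol to its barrier in the gas phase to estimate the one in the conductor-like model of acetonitrile, in most cases within 1.8 kcal/mol (so far does the span reach from its median); what the margin covers is the shift's spread among the counted steps, not a model's error. This step's barrier by the rule is 6.8 kcal/mol plus 6.3 kcal/mol, which is 13.1 kcal/mol; computed in the conductor-like model of acetonitrile, the barrier is 12.8 kcal/mol, so that 0.3 kcal/mol lies between the two, inside the margin; the barrier in the gas phase, left as it is, lies 6.0 kcal/mol from the value computed in the conductor-like model of acetonitrile.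

How often such an estimate holds was counted on some computed cases of the class; for further cases it may hold less often.

With the geometries unchanged, a better level, ωB97M-V/def2-TZVP, gives this step a gas-phase barrier of 15.7 kcal/mol.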